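Take the bonds in `O=[S:9]1CCC1.C1CC1[C:6](=[O:7])[O:3][OH:8]>>O=[S:9]1(=[O:8])CCC1.C1CC1[C:6]([OH:7])=[O:3]`: S9-O8 and H8-O7 form, O8-H8 and O8-O3 break. In the products O8 is bonded to S9 and the former H8 to O7, while O3-C6 gains double-bond character and C6-O7 drops to a single bond. The step drawn here, read from left to right, is an oxidation of a sulfoxide to a sulfone by a peracid. The barrier is computed for the neutral sulfoxide and the neutral peracid in the gas phase, so it gives no rate, and this step alone does not show how a sulfoxide compares with its sulfide.

What has to be known before a barrier for this step can be quoted at all? Which kind of energy, counted from which zero? Which level of theory, and which medium? Unless something else is named, an energy here is an electronic energy at ωB97M-V/def2-TZVP on geometries from B3LYP-D3(BJ)/def2-SVP in the gas phase and a barrier is counted from the separated molecules. The plain starting figure for the saddle point is an 18.7 kcal/mol barrier at ωB97M-V/def2-TZVP//B3LYP-D3(BJ)/def2-SVP in the gas phase, in electronic energy, above the separated molecules.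

That figure counts no vibrations. What happens once they enter? The calculation arrives at a 19.0 kcal/mol barrier at ωB97M-V/def2-TZVP//B3LYP-D3(BJ)/def2-SVP in the gas phase, in electronic energy with zero-point energy, above the separated molecules. And what do the thermal terms do? Next comes an 18.9 kcal/mol barrier at ωB97M-V/def2-TZVP//B3LYP-D3(BJ)/def2-SVP in the gas phase, in enthalpy, above the separated molecules.

The free energy of activation is the difference in free energy between the saddle point and the starting molecules, at a stated temperature and standard state. For this step the computed value is a 30.5 kcal/mol barrier at ωB97M-V/def2-TZVP//B3LYP-D3(BJ)/def2-SVP in the gas phase, in free energy (harmonic, 1 atm), above the separated molecules. Does the handling of the low vibrational modes matter? A second treatment yields a 31.8 kcal/mol barrier at ωB97M-V/def2-TZVP//B3LYP-D3(BJ)/def2-SVP in the gas phase, in free energy (low modes after Grimme, 1 atm), above the separated molecules. The standard state still has to be named, and a change of it brings a 28.6 kcal/mol barrier at ωB97M-V/def2-TZVP//B3LYP-D3(BJ)/def2-SVP in the gas phase, in free energy (harmonic, 1 M), above the separated molecules. The other treatment of the low modes then yields a 29.9 kcal/mol barrier at ωB97M-V/def2-TZVP//B3LYP-D3(BJ)/def2-SVP in the gas phase, in free energy (low modes after Grimme, 1 M), above the separated molecules.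

The level of theory remains open. What do other levels make of the same structures? With the saddle point and the minima on both sides kept as optimised at B3LYP-D3(BJ)/def2-SVP, the barrier in electronic energy above the separated molecules in the gas phase comes to 6.0 kcal/mol at B3LYP-D3(BJ)/def2-SVP, 21.4 kcal/mol at M06-2X/6-311+G(d,p), 9.6 kcal/mol at PBE0-D3(BJ)/def2-SVP, 16.9 kcal/mol at ωB97X-D/def2-SVP and 18.7 kcal/mol at ωB97M-V/def2-TZVP. Taking the geometry's own level as the reference, from B3LYP-D3(BJ)/def2-SVP to PBE0-D3(BJ)/def2-SVP//B3LYP-D3(BJ)/def2-SVP the barrier, counted from the separated molecules, rises by 3.6 kcal/mol; both barriers are in electronic energy in the gas phase. For the next level, from B3LYP-D3(BJ)/def2-SVP to ωB97X-D/def2-SVP//B3LYP-D3(BJ)/def2-SVP the barrier, counted from the separated molecules, rises by 10.9 kcal/mol; both barriers are in electronic energy in the gas phase. And for the remaining one, from B3LYP-D3(BJ)/def2-SVP to M06-2X/6-311+G(d,p)//B3LYP-D3(BJ)/def2-SVP the barrier, counted from the separated molecules, rises by 15.4 kcal/mol; both barriers are in electronic energy in the gas phase.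

Does a surrounding medium move the barrier? At B3LYP-D3(BJ)/def2-SVP, in electronic energy, a conductor-like polarizable continuum model of toluene in place of the gas phase moves the barrier, counted from the separated molecules, by 0.5 kcal/mol: the two values count as about the same. With the other model of that solvent, at B3LYP-D3(BJ)/def2-SVP, in electronic energy, the SMD (solvation model based on density) continuum model of toluene in place of the gas phase raises the barrier, counted from the separated molecules, by 1.5 kcal/mol. For the second solvent, at B3LYP-D3(BJ)/def2-SVP, in electronic energy, the SMD (solvation model based on density) continuum model of acetonitrile in place of the gas phase raises the barrier, counted from the separated molecules, by 1.9 kcal/mol.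

Where does the step lead? The step has a -76.5 kcal/mol reaction energy at ωB97M-V/def2-TZVP//B3LYP-D3(BJ)/def2-SVP in the gas phase, in electronic energy, between the minima at the two ends of the path. The path shows a -61.0 kcal/mol reaction energy at B3LYP-D3(BJ)/def2-SVP in the gas phase, in electronic energy, between the minima at the two ends of the path.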